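`CCC(C)(C)[C:1]#[CH:5].C[S:4][OH:3]`

The question asks which bonds this step makes and breaks, and what the calculation gives for it and for a further step of its class. C1 of the alkyne carries a carbon with two methyl groups and an ethyl group, C5 next to it carries one hydrogen, and S4 of the sulfenic acid carries a methyl group and O3, which holds H3: `CCC(C)(C)[C:1]#[CH:5].C[S:4][OH:3]>>CCC(C)(C)/[CH:1]=[CH:5]/[S@:4](C)=[O:3]`. As drawn, from left to right, this step is a syn addition of a sulfenic acid to an alkyne over five centres, giving the vinyl sulfoxide.

The left side has two separate molecules, the terminal alkyne and methanesulfenic acid, and the right side has one. C1-H3 forms, C5-S4 forms, and O3-H3 breaks. C1-C5, a triple bond on the left, is a double bond on the right. The sulfur-oxygen bond is drawn single on the left and double on the right. In the vinyl sulfoxide, C1 bears the former H3 and the carbon with the two methyl groups and the ethyl group, while C5 bears S4 and its own hydrogen. H3 and S4 are drawn on the same side of C1-C5, and the alkyl group on C1 stands opposite S4. S4 has three neighbours, C5, O3 and its methyl carbon, and is drawn as a stereocentre with a defined configuration.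

All energies are electronic energies in the gas phase; only the level of the energy changes: the geometries are those of B3LYP-D3(BJ)/def2-SVP; reaction energies are differences between the separate, relaxed molecules of the two sides. At B3LYP-D3(BJ)/def2-SVP this step's reaction energy is -25.9 kcal/mol; at B3LYP-D3(BJ)/def2-TZVP it is -32.1 kcal/mol: the reaction energy shifts by -6.2 kcal/mol. For this class (289 counted steps), shifts run from -6.6 kcal/mol to -4.5 kcal/mol in eight cases of ten, with a median of -5.9 kcal/mol; among those counted, this step lies inside that span. Given a further step of the class, the estimate of the reaction energy at B3LYP-D3(BJ)/def2-TZVP is the value at B3LYP-D3(BJ)/def2-SVP less 5.9 kcal/mol, allowing 1.4 kcal/mol, as far as that span reaches from the median; the margin is on the shift between the two levels alone, not on how accurate either level is. On this step: -25.9 kcal/mol less 5.9 kcal/mol gives -31.8 kcal/mol; the value computed at B3LYP-D3(BJ)/def2-TZVP is -32.1 kcal/mol; 0.3 kcal/mol apart, inside the margin.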